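`C[C:6]([CH3:9])=[CH:1]/[C:5](C)=[N:7]/C(F)F`

The bond to be made is H9-N7 and the bond to be broken is H9-C9, both in the reaction `C[C:6]([CH3:9])=[CH:1]/[C:5](C)=[N:7]/C(F)F>>C[C:6](=[CH2:9])/[CH:1]=[C:5](/C)[NH:7]C(F)F`. As drawn, from left to right, this step is a [1,5] sigmatropic shift of hydrogen from a methyl group, cis to the imine carbon and facing the lone pair of nitrogen, to the nitrogen of a 1-azadiene, giving a dienamine. The reactant `C[C:6]([CH3:9])=[CH:1]/[C:5](C)=[N:7]/C(F)F` carries two double bonds, C6-C1 and C5-N7, linked through the single bond C1-C5. C6 bears two methyl groups, one of which has C9 as its carbon, and H9 is one of the three hydrogens on C9. C1 bears one hydrogen. C5 bears a methyl group besides its links to C1 and N7. N7 carries no hydrogen in the reactant; its substituent is a difluoromethyl group, a carbon bearing one hydrogen and two fluorine atoms. H9 passes from C9 to N7 across the chain of C9, C6, C1, C5 and N7. In the product `[CH2:9]=[C:6](C)/[CH:1]=[C:5](/C)[NH:7]C(F)F`, C9-C6 rises to a double bond, C1-C5 rises to a double bond, C5-N7 drops to a single bond and C6-C1 drops to a single bond. C9 is now a methylene end, and N7 bears the former H9 beside C5 and the difluoromethyl group. Gas phase, electronic energies, barriers from the reactant at its lowest located minimum; the geometries come from B3LYP-D3(BJ)/def2-SVP. The barrier of this step: 23.9 kcal/mol at B3LYP/def2-SVP; 23.4 kcal/mol at B3LYP-D3(BJ)/def2-SVP; the move, -0.5 kcal/mol. Computed alike, 193 steps of its class show a median move of -0.7 kcal/mol; between -1.4 kcal/mol and -0.4 kcal/mol fall eight of ten moves: this step lies inside that span. For a next step of this class computed alike, add the class's median to its barrier at B3LYP/def2-SVP and allow 0.7 kcal/mol either way for the barrier at B3LYP-D3(BJ)/def2-SVP: no fewer than eight of ten counted steps lay within the allowance. Left as it stands, this step's 23.9 kcal/mol at B3LYP/def2-SVP lies 0.5 kcal/mol from its barrier at B3LYP-D3(BJ)/def2-SVP; the sum with the median is 23.2 kcal/mol, 0.2 kcal/mol the distance left: within the allowance. None of the 193 steps counted is this step.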